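Look at the bonds you have to make in `Fc1c(F)c(F)c([N:6]=[N+:2]=[N-:3])c(F)c1F.C[Se][CH:8]=[CH2:9]>>C[Se][C@@H:8]1[N:6](c2c(F)c(F)c(F)c(F)c2F)[N:2]=[N:3][CH2:9]1`: N6-C8 and N3-C9 are the two that form, and no bond breaks as drawn. Now read the labels with me, one partner at a time. On the azide, N6 carries the pentafluorophenyl ring, N2 stands in the middle of the nitrogen chain, and N3 is its terminal atom. On the alkene, C8 carries the selenium with its methyl group, and C9 is a methylene end. So N6 goes to the carbon that bears selenium, and N3 goes to the methylene carbon. Check the other changes on the drawing yourself: C8-C9 drops to a single bond, and N6-N2 drops to a single bond as well. The product holds a ring of five atoms, made up of C8, N6, N2, N3 and C9, and you will find the selenium group on C8 and the fluorinated ring on N6, right next to it.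

The step drawn here, read from left to right, is a 1,3-dipolar cycloaddition of an azide to an alkene.

Two matters stay open for now: the place of the transition state on the way, and the order in which the two new bonds change. You cannot read either of them off the drawing, so you need the calculation, and you need its conventions. The bond orders are of Wiberg's kind, in the IAO basis. What follows is electronic energy at B3LYP-D3(BJ)/def2-SVP in the gas phase, with each barrier counted from the complex of the two partners, wherever nothing else is named.

Now put your finger on N6-C8 and N3-C9. In the calculation, the point at 3% of the stretch of the path in which the bonds change has an electronic energy at B3LYP-D3(BJ)/def2-SVP in the gas phase of 10.7 kcal/mol above the complex of the two partners, with 2.61 Å for N6-C8 (bond order 0.05), 2.52 Å for N3-C9 (0.07).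

How high is the barrier for this step? The calculation gives a barrier that comes to 19.0 kcal/mol in electronic energy above the complex of the two partners at B3LYP-D3(BJ)/def2-SVP in the gas phase. Beside it stands a barrier that comes to 23.6 kcal/mol in electronic energy above the complex of the two partners at ωB97M-V/def2-TZVP//B3LYP-D3(BJ)/def2-SVP in the gas phase.

And where does the transition state lie? The transition state lies at 40% of the stretch of the path in which the bonds change.

How far have the two forming bonds come at that saddle point? At the transition state the two forming bonds stand, on average, at 34% of their change in bond order; under 40% counts as early and over 60% as late, so it is early; the per cent of the stretch measures something else, the place on the way.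

Which of the two, N3-C9 or N6-C8, has come further there? At the transition state, N3-C9 is further along than N6-C8.

Do the two bonds change together or one after the other? Along the path N3-C9 changes before N6-C8.

At what place on the path does each bond reach the middle of its change? N3-C9 is half changed at 46% of the stretch of the path in which the bonds change, and N6-C8 is half changed at 63% of that stretch.

The path has a single stage.

Go back now to N6-C8 and N3-C9, and look at the pair once more.

The point at 77% of the stretch of the path in which the bonds change has an electronic energy at B3LYP-D3(BJ)/def2-SVP in the gas phase of 3.2 kcal/mol above the complex of the two partners, with 1.91 Å for N6-C8 (bond order 0.63), 1.60 Å for N3-C9 (0.89).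

The path goes on beyond the point at 77% of that stretch: the energy there is still 23.8 kcal/mol above the minimum at the product end of the path. For the step as a whole, the calculation finds a reaction energy that comes to -20.6 kcal/mol in electronic energy between the minima at the two ends of the path at B3LYP-D3(BJ)/def2-SVP in the gas phase.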